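The 1,3-dioxolan-2-yl member: `C[CH2:9][OH:7].FC(F)(F)[C:4](C1OCCO1)=[O:1]>>C[CH:9]=[O:7].FC(F)(F)[C@H:4](C1OCCO1)[OH:1]`. The difluoromethyl member: `C[CH2:9][OH:7].FC(F)[C:4](C(F)(F)F)=[O:1]>>C[CH:9]=[O:7].FC(F)[C@@H:4](C(F)(F)F)[OH:1]`.

Taken from left to right as drawn, each of the two reactions is an uncatalysed transfer of two hydrogens from an alcohol to a carbonyl group.

Common to both reactions are ethanol on the left-hand side, acetaldehyde on the right-hand side, and the set of bonds that change. Beside the ethanol stands a ketone with a trifluoromethyl group on its carbonyl carbon C4; beside the acetaldehyde stands a secondary alcohol, in which C4 bears a hydrogen and a hydroxyl group. The right-hand side has two bonds that the left-hand side has not, H9-C4 and H7-O1, and two bonds of the left-hand side are gone, H9-C9 and O7-H7. C4-O1 drops to a single bond, and C9-O7 rises to a double bond. The one group changed is the one that shares its carbon with the trifluoromethyl group. The 1,3-dioxolan-2-yl member has there a five-membered ring with two oxygens, joined through the ring carbon that lies between them; the difluoromethyl member has a difluoromethyl group. On both sides of both reactions this group sits on C4, an atom whose bonds change. The atoms of the group itself hold none of the bonds that form or break.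

Only the level changes; the reaction energies stay electronic and in the gas phase; both reaction energies are defined alike: the difference between the separate, relaxed molecules of the two sides, with the left-hand side subtracted; a difference of 1.0 kcal/mol or less is too close to call; above that, the lower reaction energy is the more negative or less positive one; the same structures, those optimised at B3LYP-D3(BJ)/def2-SVP, are used at both levels. The reaction energies at B3LYP-D3(BJ)/def2-SVP are -12.5 kcal/mol (the 1,3-dioxolan-2-yl member) and -13.2 kcal/mol (the difluoromethyl member), 0.7 kcal/mol from each other: no lower member is named. For the reaction energy at B3LYP-D3(BJ)/def2-TZVP the calculation returns -11.0 kcal/mol for the 1,3-dioxolan-2-yl member and -12.3 kcal/mol for the difluoromethyl member; the difference comes to 1.3 kcal/mol, and the lower value belongs to the difluoromethyl member. The difference, the difluoromethyl member's reaction energy less the 1,3-dioxolan-2-yl member's, is itself a reaction energy: that of a formal exchange, the difluoromethyl member's reaction run forwards and the 1,3-dioxolan-2-yl member's run backwards. As the level changes, the 1,3-dioxolan-2-yl member's reaction energy shifts by +1.5 kcal/mol, the difluoromethyl member's by +0.9 kcal/mol; the difference was -0.7 kcal/mol and becomes -1.3 kcal/mol: a change of 0.6 kcal/mol. In this class, where 249 pairs of 225 reactions are counted, 0.4 kcal/mol is the median size of a difference's change, 1.0 kcal/mol that of a reaction energy's shift; in eight pairs out of ten the change is 0.8 kcal/mol or less; for the 157 pairs that can be ranked at B3LYP-D3(BJ)/def2-SVP, the ranking at B3LYP-D3(BJ)/def2-TZVP is the same in 146, reversed in none and too close to call in 11; this pair is one of the pairs counted for the class. If a pair is a new one of this class, the difference at B3LYP-D3(BJ)/def2-TZVP can be put equal to the one at B3LYP-D3(BJ)/def2-SVP, a rule that is off by 0.8 kcal/mol or less eight times out of ten; of the 157 ranked pairs the ranking survives in 146; single reaction energies are shifted at least twice as much, 1.0 kcal/mol against 0.4 kcal/mol in the median; the counts compare one setting with the other and give no verdict on either level. This pair's own difference changes by 0.6 kcal/mol between the two settings, within the rule's 0.8 kcal/mol; and a ranking is possible at B3LYP-D3(BJ)/def2-TZVP (the difluoromethyl member lower) but not at B3LYP-D3(BJ)/def2-SVP.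

How often such an estimate holds was counted on some computed cases of the class; for further cases it may hold less often.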